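What has to be made, and what has to be broken, in `CS(=O)(=O)[N:4]=[N+:5]=[N-:7].CC(=O)O[CH:3]=[CH2:1]>>CC(=O)O[C@@H:3]1[N:7]=[N:5][N:4](S(C)(=O)=O)[CH2:1]1`? N4-C1 forms and N7-C3 forms, and these are the two new bonds. No bond is drawn as parting completely: C1-C3 drops to a single bond, and N4-N5 drops to a single bond. The atoms N4, N5, N7, C3 and C1 end up as one ring of five atoms in the drawn product `CC(=O)O[C@H:3]1[CH2:1][N:4](S(C)(=O)=O)[N:5]=[N:7]1`, with N5 and N7 joined by a double bond.

Before any energy is worth reading, a sceptic has to ask whether the seven reactions of this series are truly one reaction. As drawn, they are. Each member takes the same azide, `CS(=O)(=O)[N:4]=[N+:5]=[N-:7]`, and an alkene, and in each drawn product N4 is bonded to C1 and N7 to C3. At the transition state, the reacting atoms form a ring of five atoms in every member.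

What differs, then? One group only, and it stands directly on C3, one of the two carbons of the double bond. The other carbon, C1, is a methylene end throughout. C1 pairs with N4, the azide nitrogen that carries the sulfur, and C3 pairs with N7, the terminal nitrogen.

The seven groups can be sorted by the atom that ties each to C3. Oxygen ties on the acetoxy group in `[CH2:1]=[CH:3]OC(C)=O`, and selenium ties on the methylseleno group in `[CH2:1]=[CH:3][Se]C`. Nitrogen ties on the nitro group in `[CH2:1]=[CH:3][N+](=O)[O-]`. A saturated carbon ties on the methyl group of `[CH2:1]=[CH:3]C` and the cyclopropyl group of `[CH2:1]=[CH:3]C1CC1`. A carbonyl carbon ties on the formyl group of `[CH2:1]=[CH:3]C=O` and the methoxycarbonyl group of `[CH2:1]=[CH:3]C(=O)OC`. In the formyl, methoxycarbonyl and nitro members, a double bond to oxygen lies one bond away from C3. The acetoxy group carries a carbonyl too, with its oxygen between that carbonyl and C3.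

Three things now have to be known. How high is each climb? How wide is the spread across the seven? And how long are the two new bonds at the saddle point?

The comparison needs a convention: energies are given in electronic energy at ωB97M-V/def2-TZVP//B3LYP-D3(BJ)/def2-SVP in the gas phase and a barrier is counted from the separated molecules, unless something else is named.

Start with a pair that has oxygen on C3 in one member and nitrogen in the other: the barrier in electronic energy above the separated molecules at ωB97M-V/def2-TZVP//B3LYP-D3(BJ)/def2-SVP in the gas phase for the nitro member, 16.8 kcal/mol, is lower than that for the acetoxy member, 21.1 kcal/mol. A second pair sets selenium beside a carbonyl carbon: the barrier in electronic energy above the separated molecules at ωB97M-V/def2-TZVP//B3LYP-D3(BJ)/def2-SVP in the gas phase for the methylseleno member, 20.5 kcal/mol, is higher than that for the formyl member, 16.6 kcal/mol. A third sets a saturated carbon beside a carbonyl carbon: the barrier in electronic energy above the separated molecules at ωB97M-V/def2-TZVP//B3LYP-D3(BJ)/def2-SVP in the gas phase for the methoxycarbonyl member, 15.6 kcal/mol, is lower than that for the methyl member, 19.4 kcal/mol. One member remains, and the calculation gives it a barrier of 19.9 kcal/mol in electronic energy above the separated molecules at ωB97M-V/def2-TZVP//B3LYP-D3(BJ)/def2-SVP in the gas phase for the cyclopropyl member. How wide is the whole spread? The seven span a range of 5.5 kcal/mol between the lowest and the highest value of the barrier in electronic energy above the separated molecules at ωB97M-V/def2-TZVP//B3LYP-D3(BJ)/def2-SVP in the gas phase in the series.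

A barrier is a single number, whereas a saddle point has a geometry that can be inspected. Take the three groups with a double bond to oxygen one bond away from C3. The optimised structures have 1.99 Å for N4-C1 and 2.30 Å for N7-C3 at the transition state of the formyl member, 2.03 Å for N4-C1 and 2.25 Å for N7-C3 at the transition state of the methoxycarbonyl member and 2.01 Å for N4-C1 and 2.24 Å for N7-C3 at the transition state of the nitro member. Now the two members with oxygen and selenium on C3: N7-C3 at the transition state of the acetoxy member, 2.16 Å, is longer than N4-C1, 2.12 Å, and N7-C3 at the transition state of the methylseleno member, 2.18 Å, is longer than N4-C1, 2.11 Å. With a saturated carbon on C3, N4-C1 at the transition state of the methyl member, 2.18 Å, and N7-C3, 2.15 Å, are about the same, and N4-C1 at the transition state of the cyclopropyl member, 2.15 Å, and N7-C3, 2.17 Å, are about the same.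

Does the N4-C1 distance at the transition state go along with the barrier?

Among the seven members, in twelve of the fourteen pairs that differ in both, the lower barrier in electronic energy above the separated molecules at ωB97M-V/def2-TZVP//B3LYP-D3(BJ)/def2-SVP in the gas phase goes with the shorter N4-C1 distance at the transition state, in the other two with the longer; in two further pairs the barrier differs though that distance does not.

By bond order is meant the Wiberg bond order in the IAO basis, by charge the IAO charge, at B3LYP-D3(BJ)/def2-SVP.

A length alone leaves open where the saddle point stands on the way from the reactants to the product. The calculation is plain on that: the transition state is early in all seven members.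

How far has each new bond come, then? Look at one member from each kind of atom on C3. With a carbonyl carbon there, N4-C1 has made 44% of its change in bond order at the transition state of the formyl member, and N7-C3 has made 30% of its change in bond order. With nitrogen there, N4-C1 has made 43% of its change in bond order at the transition state of the nitro member, and N7-C3 has made 32% of its change in bond order. With a saturated carbon there, N4-C1 has made 33% of its change in bond order at the transition state of the methyl member, and N7-C3 has made 36% of its change in bond order. With oxygen there, N4-C1 has made 36% of its change in bond order at the transition state of the acetoxy member, and N7-C3 has made 36% of its change in bond order. Put as a verdict on the pair, N7-C3 and N4-C1 are about equally far along at the transition state of the acetoxy member. With selenium there, N4-C1 has made 37% of its change in bond order at the transition state of the methylseleno member, and N7-C3 has made 34% of its change in bond order. The verdict on this pair runs the same way: N4-C1 and N7-C3 are about equally far along at the transition state of the methylseleno member.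

One thing remains to be asked: what do the atoms carry? The two ends of N4-C1 come up for inspection at the saddle point. For the nitrogen end, the members stand in rising order of the charge on N4 at the transition state: the cyclopropyl member, -0.46 e, and the methyl member, -0.46 e, and the methylseleno member, -0.46 e, and the acetoxy member, -0.45 e, about the same; the methoxycarbonyl member, -0.41 e, and the nitro member, -0.41 e, and the formyl member, -0.40 e, about the same. For the carbon end, they stand in rising order of the charge on C1 at the transition state: the acetoxy member, -0.25 e, and the cyclopropyl member, -0.24 e, and the methyl member, -0.24 e, and the methylseleno member, -0.24 e, about the same; the nitro member, -0.21 e, and the methoxycarbonyl member, -0.20 e, and the formyl member, -0.19 e, about the same.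

The atom that bears the varied group has a charge of its own, and that charge can be read at the very start of the path. Set side by side, the members stand in rising order of the charge on C3 at the reactant end of the path: the methylseleno member, -0.28 e; the formyl member, -0.20 e, and the methoxycarbonyl member, -0.19 e, about the same; the cyclopropyl member, -0.12 e, and the methyl member, -0.12 e, and the nitro member, -0.10 e, about the same; the acetoxy member, 0.04 e.

Can the height of the climb be read off those starting charges? In the calculation, across the series the barrier in electronic energy above the separated molecules at ωB97M-V/def2-TZVP//B3LYP-D3(BJ)/def2-SVP in the gas phase shows no usable straight-line relation with the charge on C3 at the reactant end of the path.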